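How much does the barrier of this step depend on the level of theory?

Start from the bonds in `O=C1CC[N+:4](=[CH2:9])[N-:3]1.C[C:8](C1CC1)=[CH2:7]>>C[C@@:8]1(C2CC2)[CH2:9][N:4]2CCC(=O)[N:3]2[CH2:7]1`: C9-C8 and N3-C7 are the new ones. C9 is the methylene end on N4, which carries the positive charge. N3, bonded to N4 and to the carbonyl carbon of the ring, carries the negative charge. On the other partner, C7 is the methylene end of the alkene, and C8 bears a methyl group and a cyclopropyl group. C9-N4 drops to a single bond, and C8-C7 drops to a single bond. In the product, N3, N4, C9, C8 and C7 make up a new five-membered ring, which shares both nitrogens with the ring that was already there.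

As drawn, from left to right, this step is a 1,3-dipolar cycloaddition of an azomethine imine to an alkene.

The saddle point of this step has the endo shape. It was optimised, along with the minima on both sides, at B3LYP-D3(BJ)/def2-SVP, and every other level here is a single point on those geometries. Two questions are open. What does each of the other levels do to the barrier? And what does the reaction energy come to at each of them?

The setting, unless another is named: electronic energy, B3LYP-D3(BJ)/def2-SVP, the gas phase, with a barrier measured from the separated molecules.

Take the shifts one level at a time, beginning with the barrier. Going from B3LYP-D3(BJ)/def2-SVP to B3LYP/6-31G(d)//B3LYP-D3(BJ)/def2-SVP, in electronic energy in the gas phase, raises the barrier, counted from the separated molecules, by 9.6 kcal/mol. Now a second level: going from B3LYP-D3(BJ)/def2-SVP to M06-2X/def2-TZVP//B3LYP-D3(BJ)/def2-SVP, in electronic energy in the gas phase, raises the barrier, counted from the separated molecules, by 5.9 kcal/mol. And a third: going from B3LYP-D3(BJ)/def2-SVP to PBE0-D3(BJ)/def2-TZVP//B3LYP-D3(BJ)/def2-SVP, in electronic energy in the gas phase, raises the barrier, counted from the separated molecules, by 2.5 kcal/mol.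

How high, then, is the barrier itself at each of these levels? Keeping the structures of the saddle point and of the minima on both sides as B3LYP-D3(BJ)/def2-SVP gave them, the barrier in electronic energy above the separated molecules in the gas phase is 9.0 kcal/mol at B3LYP-D3(BJ)/def2-SVP, 18.6 kcal/mol at B3LYP/6-31G(d), 14.9 kcal/mol at M06-2X/def2-TZVP and 11.5 kcal/mol at PBE0-D3(BJ)/def2-TZVP.

That leaves the step as a whole, from the two starting molecules to the bicyclic product. For the level of the optimised structures, the calculation arrives at a reaction energy that comes to -40.5 kcal/mol in electronic energy between the separate, relaxed molecules of the two sides at B3LYP-D3(BJ)/def2-SVP in the gas phase. The first single point brings a reaction energy that comes to -30.7 kcal/mol in electronic energy between the separate, relaxed molecules of the two sides at B3LYP/6-31G(d)//B3LYP-D3(BJ)/def2-SVP in the gas phase. Next comes a reaction energy that comes to -40.3 kcal/mol in electronic energy between the separate, relaxed molecules of the two sides at M06-2X/def2-TZVP//B3LYP-D3(BJ)/def2-SVP in the gas phase. The third single point brings a reaction energy that comes to -42.5 kcal/mol in electronic energy between the separate, relaxed molecules of the two sides at PBE0-D3(BJ)/def2-TZVP//B3LYP-D3(BJ)/def2-SVP in the gas phase.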